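`COC(=O)[C:2]#[N+:6][S-:1].C=CC(=O)[CH:3]=[CH2:7]`

I start with what is drawn. C2 carries the methyl ester group and is triply bonded to N6. N6 bears the positive charge and is bonded to S1, which bears the negative charge. The other molecule is a ketone with a vinyl group on each side of its carbonyl carbon. C3 is the inner carbon of one vinyl group, bonded straight to that carbonyl carbon. C7 is the terminal methylene of the same vinyl group, and it carries hydrogens alone. The second vinyl group has no labelled atom.

Now I write the step down: `COC(=O)[C:2]#[N+:6][S-:1].C=CC(=O)[CH:3]=[CH2:7]>>C=CC(=O)[C@@H:3]1[S:1][N:6]=[C:2](C(=O)OC)[CH2:7]1`.

The step drawn here, read from left to right, is a 1,3-dipolar cycloaddition of a nitrile sulfide to an alkene.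

I read the right-hand side atom by atom. The product holds a five-membered ring. Two bonds form: C2-C7 and S1-C3. So the carbon with the ester group is joined to the methylene end, and the sulfur is joined to the carbon next to the carbonyl. C7-C3 drops to a single bond. C2-N6 is drawn triple on the left and double on the right. N6 stands between S1 and C2 in the ring. C3 keeps its carbonyl, and the second vinyl group stays as drawn. C2 keeps its ester group.

That is all the structures give me. Three questions remain. How high is the barrier? Where does the transition state lie on the path? Do the two new bonds change together or one after the other?

I fix my terms now. Barriers are counted from the complex of the two partners; unless something else is named they are given in electronic energy, in the gas phase, at B3LYP-D3(BJ)/def2-SVP. Also, by bond order is meant the Wiberg bond order in the IAO basis.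

I take the height of the climb. For this step the calculation finds a 6.6 kcal/mol barrier in electronic energy above the complex of the two partners at B3LYP-D3(BJ)/def2-SVP in the gas phase. Beside it stands a 9.3 kcal/mol barrier in electronic energy above the complex of the two partners at ωB97M-V/def2-TZVP//B3LYP-D3(BJ)/def2-SVP in the gas phase.

Next I place the saddle point. The transition state lies at 27% of the stretch of the path in which the bonds change. Judged by how far the bond changes have come, the transition state is early. I also want the number of stages. The path runs in one stage.

I move on beyond the saddle point and keep my eye on the two new contacts, C2-C7 and S1-C3, along with the energy. 51% into the stretch of the path in which the bonds change, the electronic energy at B3LYP-D3(BJ)/def2-SVP in the gas phase stands at 1.2 kcal/mol below the complex of the two partners; C2-C7 is 1.85 Å long (bond order 0.68), S1-C3 is 2.74 Å long (0.41).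

Now I take up the question of order. Where does each new bond reach the midpoint of its change? C2-C7 reaches half of its change at 41% of the stretch of the path in which the bonds change, and S1-C3 reaches half of its change at 56% of that stretch.

Then I go to the close of the stretch and look at the same two bonds again. 100% into the stretch of the path in which the bonds change, the electronic energy at B3LYP-D3(BJ)/def2-SVP in the gas phase stands at 34.2 kcal/mol below the complex of the two partners; C2-C7 is 1.52 Å long (bond order 0.98), S1-C3 is 2.06 Å long (0.83). The point at 100% of that stretch is not the path's end: its energy stands 4.6 kcal/mol above the minimum at the product end of the path. The calculation gives a reaction energy of -38.8 kcal/mol in electronic energy between the minima at the two ends of the path at B3LYP-D3(BJ)/def2-SVP in the gas phase. This step's reaction energy is better taken from ωB97M-V/def2-TZVP, which on the same geometries gives -50.0 kcal/mol.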